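Note to self, start at the reacting atoms. In `[CH2:1]=[N+:8]=[N-:5]`, the diazo compound, the carbon end C1 is a methylene with two hydrogens and no substituent; the terminal nitrogen N5 bears the formal minus charge and the central nitrogen N8 the formal plus. In `COc1ccc(S(=O)(=O)[C:7]#[N:9])cc1` the cyano carbon C7 sits directly on a sulfonyl sulfur, and that sulfur carries an aryl ring with a methoxy group para to it, while the cyano nitrogen N9 is a terminal atom with no substituent. The step as drawn, two molecules on the left and one on the right: `[CH2:1]=[N+:8]=[N-:5].COc1ccc(S(=O)(=O)[C:7]#[N:9])cc1>>COc1ccc(S(=O)(=O)[C:7]2=[N:9][N:5]=[N:8][CH2:1]2)cc1`. As drawn, from left to right, this step is a 1,3-dipolar cycloaddition of a diazo compound to a cyano group.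

The product side is one molecule, `COc1ccc(S(=O)(=O)[C:7]2=[N:9][N:5]=[N:8][CH2:1]2)cc1`, a five-membered ring of two carbons and three nitrogens. Two bonds form: C1-C7, carbon to carbon, and N5-N9, nitrogen to nitrogen. Those two new bonds close the ring, with C1, N8 and N5 coming from the diazo compound and C7 and N9 from the cyano group. No pair of atoms bonded on the left ends up apart on the right. C1-N8 drops to a single bond, and C7-N9, triple in the cyano group, drops to a double bond. The formal charges on N8 and N5 are gone, and the product is drawn neutral at every atom. The arylsulfonyl group now stands on ring atom C7, directly next to the ring methylene C1.

The class is one in which two molecules become one; energies, geometries and harmonic frequencies alike come from B3LYP-D3(BJ)/def2-SVP, gas phase; each reaction energy is the difference between the separate, relaxed molecules of the two sides: what the product side has, less what the reactant side has; 298.15 K, every species an ideal gas at 1 atm. The correction of this step is +16.1 kcal/mol: its reaction energy is -21.5 kcal/mol in electronic energy and -5.4 kcal/mol in free energy. Two molecules end as one, so free motion has turned into vibration: the entropy term alone comes to +13.2 kcal/mol; zero-point energy and thermal enthalpy make up the other +2.9 kcal/mol of the correction. Over all 22,021 computed steps in which two molecules become one, whatever their class, none larger than 28 non-hydrogen atoms, the median of the corrections is +18.1 kcal/mol and four in five fall between +16.1 kcal/mol and +19.7 kcal/mol; so a step of no known class is estimated by its electronic reaction energy plus 18.1 kcal/mol, with 2.0 kcal/mol as the margin. That count is mostly of cycloadditions, though, and a whole class of any kind can lie outside its margin, often at about 15 kcal/mol. Set apart as this class, 63 counted steps show a median correction of +17.2 kcal/mol, with +15.9 kcal/mol to +17.8 kcal/mol for four in five; the step told here stands inside that range. For a further step of the class: add 17.2 kcal/mol to its electronic reaction energy to obtain the one in free energy; margin 1.3 kcal/mol, as far as that range reaches from the median; what the margin covers is the correction's spread, not the error of a reaction energy. On this step, by the count of molecules alone, -21.5 kcal/mol plus 18.1 kcal/mol gives -3.4 kcal/mol, 2.0 kcal/mol from the computed -5.4 kcal/mol: inside the count's margin of 2.0 kcal/mol. Worked with the class's median, -21.5 kcal/mol plus 17.2 kcal/mol comes to -4.3 kcal/mol, 1.1 kcal/mol from the computed -5.4 kcal/mol, inside the class's margin of 1.3 kcal/mol; the nearer estimate is the class's.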